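`C[C@:8]1([C:7](=O)c2ccccc2F)[CH:4]=[CH:2][CH:6]=[CH:9]1`

Which bonds change in this ketone-bearing five-membered ring, and how high is the climb?

Let us begin with what the drawing shows. The ring holds five carbons. C8 is its one saturated member, and it carries a methyl group and the ketone carbon C7. C7 carries in turn a carbonyl oxygen and a fluorophenyl ring. On either side of C8 stand C4 and C9, each bearing one hydrogen, and C4, C2, C6 and C9 make up the diene of the ring.

The step as drawn is `C[C@:8]1([C:7](=O)c2ccccc2F)[CH:4]=[CH:2][CH:6]=[CH:9]1>>C[C:8]1=[CH:9][CH:6]=[CH:2][C@@H:4]1[C:7](=O)c1ccccc1F`. The step drawn here, read from left to right, is a [1,5]-sigmatropic shift of an acyl group around a cyclopentadiene ring.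

Compare the two sides atom by atom. C7-C4 forms and C7-C8 breaks. C8-C9 rises to a double bond and C2-C6 rises to a double bond, while C4-C2 drops to a single bond and C6-C9 drops to a single bond. On the right, C8 carries the methyl group at a ring double bond, and C4 carries a hydrogen and the ketone carbon C7.

What should you look for along the way? From the structures alone, one would expect a single cyclic transition state coupling the two bond changes. The forecaster pictured C7 above the bond between C8 and C4, partly bonded to both. The forecaster reasoned that the carbonyl group would spread the developing charge and that this should ease the barrier. The forecaster concluded that the two bonds would change together. It expected a transition state lying midway and a path in a single stage.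

Now for the calculation. Unless something else is named, an energy here is an electronic energy at B3LYP-D3(BJ)/def2-SVP in the gas phase, and a barrier is counted from the minimum at the reactant end of the path. Bond orders are Wiberg bond orders in the IAO basis and charges are IAO charges.

Look at C7-C4 and C7-C8: 1% into the stretch of the path in which the bonds change, the electronic energy at B3LYP-D3(BJ)/def2-SVP in the gas phase stands at 3.7 kcal/mol above the minimum at the reactant end of the path; C7-C4 is 2.25 Å long (bond order 0.08), C7-C8 is 1.58 Å long (0.86).

Where does the transition state lie? The transition state comes at 46% of the stretch of the path in which the bonds change. The blind forecast that the transition state would be central holds: judged by how far the bond changes have come at the transition state, 49% on average (under 40% early, over 60% late), the transition state is central; the per cent of the stretch says where it lies on the way, which is another measure.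

How high does it stand? The calculation gives a barrier of 20.2 kcal/mol in electronic energy above the minimum at the reactant end of the path at ωB97M-V/def2-TZVP//B3LYP-D3(BJ)/def2-SVP in the gas phase. The profile of the path itself has a barrier of 17.9 kcal/mol in electronic energy above the minimum at the reactant end of the path at B3LYP-D3(BJ)/def2-SVP in the gas phase. The blind forecast of 22.0 kcal/mol for the barrier in electronic energy above the minimum at the reactant end of the path at B3LYP-D3(BJ)/def2-SVP in the gas phase was 4.1 kcal/mol too high.

Do C7-C4 and C7-C8 change together or one after the other? C7-C4 reaches half of its change at 48% of the stretch of the path in which the bonds change, and C7-C8 reaches half of its change at 45% of that stretch. The blind forecast that the two bonds would change together along the path is left without a verdict here. As for the shape of the path, the forecast that the path would run in one stage holds: along the path the bonds change in one stage.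

Take C7-C4 and C7-C8 once more: 99% into the stretch of the path in which the bonds change, the electronic energy at B3LYP-D3(BJ)/def2-SVP in the gas phase stands at 1.7 kcal/mol above the minimum at the reactant end of the path; C7-C4 is 1.56 Å long (bond order 0.89), C7-C8 is 2.29 Å long (0.07). At 99% of that stretch the path is not yet at its end: the energy there lies 4.6 kcal/mol above the minimum at the product end of the path. Overall the step has a reaction energy of -2.9 kcal/mol in electronic energy between the minima at the two ends of the path at B3LYP-D3(BJ)/def2-SVP in the gas phase.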